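Student: How do I get a feeling for the barrier of this rearrangement when I have nothing but the two drawings?

What can be said about this barrier before anything is computed for this molecule? Start with the structures themselves. The reactant is `C[O:7][C:2](N)(N)[CH2:3][CH2:8]C` and the product is `C[O:7][CH2:3][C:2](N)(N)[CH2:8]C`. In the reactant, C2 carries two amino groups, the methoxy oxygen O7, and the methylene carbon C3, which continues to C8. In the product, O7 sits on C3, and C8 sits on C2. Comparing the two drawings gives four changes. C2-O7 breaks and C3-O7 forms, so the methoxy group moves from C2 to its neighbour. C3-C8 breaks and C2-C8 forms, so the ethyl end travels the opposite way. C2 and C3 stay bonded throughout. The reacting atoms C2, C3, O7 and C8 form a ring of four atoms at the transition state.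

With that list of bonds in hand, you can ask which computed reactions undergo the same set of changes.

What makes these reactions one class: C2-C8 and C3-O7 form, and C3-C8 and C2-O7 break; one reactant molecule; the RGD1 data set, computed anew at B3LYP-D3(BJ)/def2-SVP. Nothing else is shared by rule. The numbers of the class are counted over the 57 reactions of this class from the RGD1 data set that we have computed anew, each with a path of our own that joins its two ends.

Before I quote an energy, a word on conventions: the level is ωB97M-V/def2-TZVP//B3LYP-D3(BJ)/def2-SVP in the gas phase and the energies are given in electronic energy, unless something else is named; a barrier is counted from the minimum at the reactant end of the path.

How high do the barriers of this group lie? The middle of the distribution is a median barrier of the class of 86.7 kcal/mol in electronic energy above the minimum at the reactant end of the path. Toward its bottom edge stands a 10th-percentile barrier of the class of 81.9 kcal/mol. That median is the anchor; it is a number of the group and is not this reaction's barrier.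

What does the card then say for our molecule? Here the class card's estimate of 86.6 kcal/mol for the barrier in electronic energy above the minimum at the reactant end of the path at ωB97M-V/def2-TZVP//B3LYP-D3(BJ)/def2-SVP in the gas phase, made without this reaction, came out 4.6 kcal/mol too low. How good is such an estimate across the group? The count over the members yields a mean absolute error of 4.1 kcal/mol for the card's own estimate of the barrier in electronic energy (the median of the other members), each member left out in turn.

Now to the molecule's own saddle point. The optimised path has a barrier of 91.2 kcal/mol in electronic energy above the minimum at the reactant end of the path at ωB97M-V/def2-TZVP//B3LYP-D3(BJ)/def2-SVP in the gas phase. Between the two ends of that path lies a reaction energy of 2.8 kcal/mol in electronic energy between the minima at the two ends of the path at ωB97M-V/def2-TZVP//B3LYP-D3(BJ)/def2-SVP in the gas phase.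

Can the same game be played with the geometry? For the oxygen's new bond, the group shows a median C3-O7 length of 2.38 Å at the transition states of the class and a 10th-percentile C3-O7 length of 1.96 Å. For this molecule, the class card's estimate of 2.39 Å for C3-O7 at the transition state, made without this reaction, came out 0.45 Å too long. For the oxygen's old bond, the class card's estimate of 2.17 Å for C2-O7 at the transition state, made without this reaction, came out 0.29 Å too short. Turning to the two bonds of the migrating carbon, the class card's estimate of 2.15 Å for C2-C8 at the transition state, made without this reaction, came out 0.15 Å too short, and the class card's estimate of 2.23 Å for C3-C8 at the transition state, made without this reaction, came out 0.11 Å too long. The located saddle point itself has 2.30 Å for C2-C8 and 1.94 Å for C3-O7 and 2.12 Å for C3-C8 and 2.46 Å for C2-O7 at the transition state.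

How far has each bond come at that point? A word on the yardstick: by bond order is meant the Wiberg bond order in the IAO basis, at B3LYP-D3(BJ)/def2-SVP. Which of the two breaking bonds has gone further? The analysis finds that at the transition state, C2-O7 is further along than C3-C8. How does the oxygen's departure stand against its arrival? On that count, at the transition state, C3-O7 is less advanced than C2-O7. And where on the path does the saddle point sit? By the same analysis, this is a central transition state.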